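`[H]/N=[CH:3]/[C:6](=C)/[N:7]=[N:5]/N`

In the open-chain reactant, C3 carries a hydrogen and an imine double bond to a terminal nitrogen, C6 carries a methylene group through a carbon-carbon double bond, and N5 carries an amino group: `[H]/N=[CH:3]/[C:6](=C)/[N:7]=[N:5]/N>>[H]/N=[CH:3]/[N:5](N)[N:7]=[C:6]=C`. In this step, as in every member of its class, a carbon-nitrogen bond forms, a carbon-carbon bond breaks, a carbon-nitrogen single bond becomes a double bond and a nitrogen-nitrogen double bond becomes a single bond; the members are steps that start from one molecule, all from a public data set and recomputed here. In the steps of one class the same bonds change and the same ones share an atom; the members have at most 10 non-hydrogen atoms. The reactant is a triazene with an unsaturated carbon substituent: the chain of three nitrogens ends in the amino group, and its double bond N7-N5 stands next to C6. The single bond C6-C3 links the imine carbon to the alkene carbon, and C6 has three neighbours, namely C3, N7 and the methylene carbon. In this step the imine carbon C3 gains N5 as a bonding partner and gives up C6: C3-N5 forms and C6-C3 breaks. C6-N7 rises to a double bond, and N7-N5 drops to a single bond. At the saddle point, the reacting atoms C3, C6, N7 and N5 form a ring of four atoms. The product is again an open chain, with a ketenimine unit as its new feature: C6 now bears two double bonds, one to N7 and one to the methylene carbon, and N5 bears three single bonds, to C3, N7 and the amino nitrogen. Measured from the minimum at the reactant end of the path, the two barriers share one level, B3LYP-D3(BJ)/def2-SVP in the gas phase, which also gave geometries and harmonic frequencies; in this class one molecule passes through the saddle point. No vibration is ever at rest; what all of them keep at absolute zero is the zero-point energy, and its change enters the barrier. For this step the calculation gives 67.7 kcal/mol in electronic energy and 66.0 kcal/mol with zero-point energy: its correction is -1.7 kcal/mol. Four in five of 31 counted steps of the class show a correction from -2.9 kcal/mol to -1.4 kcal/mol, median -2.1 kcal/mol; this step's correction lies inside that range. A margin of 0.8 kcal/mol around the electronic barrier less 2.1 kcal/mol took in at least four in five of these steps: keep it for a further step. Here: 65.6 kcal/mol with the median correction, 66.0 kcal/mol by the calculation: 0.4 kcal/mol apart, inside the margin.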